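The one bond that has to be broken in `O=[C:4]1[CH:3]=[C:2](c2ccccc2)[CH2:1]1>>O=[C:4]=[CH:3][C:2](c1ccccc1)=[CH2:1]` is C4-C1, and three further bonds change their order: C4-C3, C2-C1 and C3-C2. As drawn, from left to right, this step is an electrocyclic ring opening of a cyclobutenone to a vinylketene.

The reactant, `O=[C:4]1[CH:3]=[C:2](c2ccccc2)[CH2:1]1`, has a four-membered carbon ring made up of C1, C2, C3 and C4. C4 is the carbonyl carbon: it carries the oxygen outside the ring through a double bond and is joined by single bonds to C3 and to C1. C3 bears one hydrogen and is double-bonded to C2. C2 bears the phenyl group and is joined by a single bond to C1. C1 is a methylene carbon with two hydrogens, and it lies between C2 and C4.

The product, `[CH2:1]=[C:2]([CH:3]=[C:4]=O)c1ccccc1`, keeps the phenyl ring, and its other four carbons form an open chain running C4, C3, C2, C1. Taken bond by bond, the change reads as follows. C4-C1 breaks, and this opens the ring and makes C1 the methylene end of the chain. C4-C3 rises to a double bond, so C4 carries two double bonds, one to the oxygen and one to C3: this is the ketene end of the chain. C2-C1 rises to a double bond. C3-C2 drops to a single bond. No new bond joins atoms that were apart in the reactant, since each of the three bonds that change their order links atoms already bonded there.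

As for what the reacting atoms bear, the two ends of the breaking bond are C4, with its oxygen, and C1, with its two hydrogens. The phenyl group stands on neither of them. It sits on C2, the neighbour of C1 and of C3, and it stays there from one end of the step to the other. In the reactant it is attached to the double bond C3-C2 as drawn, and in the product to the double bond C2-C1. C3 carries its one hydrogen throughout.

Counted from the minimum at the reactant end of the path, the energies are electronic, at B3LYP-D3(BJ)/def2-SVP in the gas phase; how far a bond has come is measured by the share made of its change in Wiberg bond order from end to end of the path. The step has a barrier of 25.3 kcal/mol and a reaction energy of +1.9 kcal/mol. At the saddle point C4-C1 measures 2.11 Å (bond order 0.43). The 632 steps of its class, computed alike, have a median of 59% for how far the breaking bond has come at the saddle point, and eight of ten lie between 56% and 63%; here it is 56%: this step lies at the lower edge of that span, within a point of its end. Cut in two at their median reaction energy, -1.5 kcal/mol, these steps part so: the half with the lower reaction energies has its saddle points at a median of 58%, the other half at 60%: in this class the bonds have come less far at the saddle points of the steps with the lower reaction energies; this step is of the half with the higher reaction energies. Its class beside two others computed alike, in the order of their median reaction energies; each gives that median and the median of how far the bonds have come at the saddle points: a Diels-Alder reaction with an alkyne as the dienophile, 78 steps: -54.9 kcal/mol, 29%; a 1,3-dipolar cycloaddition of a sulfine (a thiocarbonyl oxide) to an alkene, 299 steps: -30.6 kcal/mol, 37%; this step's class, 632 steps: -1.5 kcal/mol, 59%. Within 4 points of the median of this step's class: there lie eight of ten or more of its steps, and so much a next step of the class has to allow for; less far the lower that next step's reaction energy. At the more reliable ωB97M-V/def2-TZVP the median reaction energy for the 1,3-dipolar cycloaddition of a sulfine to an alkene would be about -27 kcal/mol in place of -30.6 kcal/mol.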